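Notes to self on the methane loss from `C[C@@H](O)CC(N)=O`, walked from the reactant end onward.

Start with the reactant as drawn, every bond still in place. With labels it is `NC(=O)C[C@H:6]([OH:3])[CH3:1]`. C6 is the carbinol carbon. It carries four things: the methyl carbon C1, the hydrogen H6, the hydroxyl oxygen O3, and the methylene group that links it to the primary amide. The amide end has no labels and appears unchanged in the products.

The products are `NC(=O)C[C-:6]=[OH+:3]` and methane, `[CH4:1]`. Reading the two sides against each other gives the list of bond changes. C1-C6 breaks. C6-H6 breaks. C1-H6 forms. In the drawn product C6 has a formal negative charge, O3 a formal positive charge, and C6-O3 rises to a double bond. So both groups that leave come off the same carbon and end up joined to each other. The reacting atoms C1, C6 and H6 make a ring of three atoms at the transition state.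

Questions to carry along. Where on the path does the transition state lie? Does the path run through in a single sweep or in parts? How high is the barrier for pulling methane out of one carbon? And where does each of the three bonds stand at a given point?

Conventions, so I can read the figures later: by bond order is meant the Wiberg bond order in the IAO basis, by charge the IAO charge. For energies, the level is B3LYP-D3(BJ)/def2-SVP in the gas phase and the energies are given in electronic energy, unless something else is named; a barrier is counted from the minimum at the reactant end of the path.

On the overall shape, the calculation gives that the path runs in one stage.

Now a point on the reactant side of the top. The things to look at there are the distance from H6 to its new partner C1, its distance to C6, and the separation of the methyl carbon from C6. At this level, at 25% of the stretch of the path in which the bonds change the energy at B3LYP-D3(BJ)/def2-SVP is 81.9 kcal/mol, with C1-H6 at 1.66 Å (bond order 0.12), C6-H6 at 1.13 Å (0.81), C1-C6 at 2.24 Å (0.71).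

Next question: where is the top? At this level the transition state lies at 34% of the stretch of the path in which the bonds change, and this is an early transition state.

The height of that top comes out as a barrier of 85.7 kcal/mol in electronic energy above the minimum at the reactant end of the path at B3LYP-D3(BJ)/def2-SVP in the gas phase, and beside it stands a barrier of 89.8 kcal/mol in electronic energy above the minimum at the reactant end of the path at ωB97M-V/def2-TZVP//B3LYP-D3(BJ)/def2-SVP in the gas phase.

How far along is each bond when it reaches its midpoint? For the methyl carbon leaving, the calculation gives that C1-C6 is half changed at 37% of the stretch of the path in which the bonds change. For the hydrogen, C6-H6 is half changed at 40% of that stretch, and C1-H6 is half changed at 40% of that stretch.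

Finally a point on the product side. Look at the same three distances again and ask whether H6 now belongs to methane, and what is left between the methane carbon and C6. At this level, at 76% of the stretch of the path in which the bonds change the energy at B3LYP-D3(BJ)/def2-SVP is 72.5 kcal/mol, with C1-H6 at 1.11 Å (bond order 0.85), C6-H6 at 1.77 Å (0.12), C1-C6 at 2.61 Å (0.12).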